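`C[C:4]#[N+:6][CH-:8][C:9](C1OCCO1)=[CH2:3]>>C[C:4]1=[N:6][CH:8]=[C:9](C2OCCO2)[CH2:3]1`

`C[C:4]#[N+:6][CH-:8][C:9](Oc1ccccc1)=[CH2:3]>>C[C:4]1=[N:6][CH:8]=[C:9](Oc2ccccc2)[CH2:3]1`

One class holds both reactions shown: taken from left to right as drawn, either one is a 1,5-electrocyclisation of a C-vinyl nitrile ylide.

Both the 1,3-dioxolan-2-yl member and the phenoxy member are built on one five-atom backbone, C4, N6, C8, C9 and C3, with a methyl group on C4. On the left-hand side of each reaction this backbone is an open chain. C4 and N6 are joined by a triple bond, N6 carries a formal positive charge, C8 carries a formal negative charge and one hydrogen, and C9 is double-bonded to the methylene end C3. The right-hand side of each reaction is a neutral molecule with a new five-membered ring that holds one nitrogen. In both reactions the new bond C4-C3 forms and closes that ring. C4-N6 is a double bond on the right-hand side, C8-C9 rises to a double bond, and C9-C3 drops to a single bond. Both formal charges are gone. The one group that is changed sits on C9, an atom whose bonds change, on both sides of each reaction. In the 1,3-dioxolan-2-yl member it is a saturated ring with two oxygens, attached through the carbon between them. In the phenoxy member it is a benzene ring attached through an oxygen.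

The four numbers rest on the structures optimised at B3LYP-D3(BJ)/def2-SVP; reaction energies are ranked with their signs, the more negative being the lower, and not ranked at 1.0 kcal/mol or less apart; the reaction energies compared are electronic ones, for the gas phase; a reaction energy is, for both members, the difference between the reactant and the product, each at its lowest located minimum, left-hand side subtracted from right-hand side.

At B3LYP-D3(BJ)/def2-SVP, -42.1 kcal/mol is computed as the reaction energy of the 1,3-dioxolan-2-yl member, -38.9 kcal/mol as that of the phenoxy member; the two differ by 3.2 kcal/mol, with the 1,3-dioxolan-2-yl member the lower.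

For the reaction energy at B3LYP-D3(BJ)/def2-TZVP the calculation returns -42.0 kcal/mol for the 1,3-dioxolan-2-yl member and -37.5 kcal/mol for the phenoxy member, so that the 1,3-dioxolan-2-yl member lies 4.5 kcal/mol lower.

The difference, the phenoxy member's reaction energy less the 1,3-dioxolan-2-yl member's, is what a formal exchange would cost or give: the phenoxy member's reaction forwards together with the 1,3-dioxolan-2-yl member's backwards.

As the level changes, the 1,3-dioxolan-2-yl member's reaction energy shifts by +0.1 kcal/mol, the phenoxy member's by +1.4 kcal/mol; the difference was +3.2 kcal/mol and becomes +4.5 kcal/mol: a change of 1.3 kcal/mol.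

For this class the count runs over 112 pairs, which draw on 98 reactions: the median sizes are 1.3 kcal/mol for the shift of a reaction energy and 0.3 kcal/mol for the change of a difference; in eight pairs out of ten the change stays at 0.6 kcal/mol or less; ranking is possible at B3LYP-D3(BJ)/def2-SVP for 81 pairs: at B3LYP-D3(BJ)/def2-TZVP the ranking comes out the same in 79, opposite in none, too close to call in 2; this pair is part of that count.

Looking ahead to the next pair of this class, the difference at B3LYP-D3(BJ)/def2-SVP serves as the estimate at B3LYP-D3(BJ)/def2-TZVP, to within 0.6 kcal/mol eight times out of ten; of the 81 ranked pairs the ranking survives in 79; the 0.3 kcal/mol of a difference compares with 1.3 kcal/mol for a reaction energy on its own: at least double; the 0.6 kcal/mol reflects how the differences scatter, not how accurate either level is.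

This pair: a change of 1.3 kcal/mol in the difference, outside the 0.6 kcal/mol that covers eight pairs in ten; at B3LYP-D3(BJ)/def2-SVP as at B3LYP-D3(BJ)/def2-TZVP, the lower reaction energy belongs to the 1,3-dioxolan-2-yl member.

How often such an estimate holds was counted on some computed cases of the class; for further cases it may hold less often.

With the geometries unchanged, a better level, ωB97M-V/def2-TZVP, gives reaction energies of -51.5 kcal/mol for the 1,3-dioxolan-2-yl member and -47.1 kcal/mol for the phenoxy member.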